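`O=C1CC[N+:5](=[CH2:2])[N-:7]1.C/[CH:4]=[CH:8]\CC#N`

C2-C8 and N7-C4 are the two bonds you have to make in `O=C1CC[N+:5](=[CH2:2])[N-:7]1.C/[CH:4]=[CH:8]\CC#N>>C[C@H:4]1[N:7]2C(=O)CC[N:5]2[CH2:2][C@H:8]1CC#N`. As drawn, from left to right, this step is a 1,3-dipolar cycloaddition of an azomethine imine to an alkene. What do you have to break? No bond is lost outright: C2-N5 drops to a single bond, and C8-C4 drops to a single bond as well. So what is the azomethine imine here? It is `[CH2:2]=[N+:5]1CCC(=O)[N-:7]1`, a five-membered ring of N5, N7, a carbonyl carbon and two methylene carbons. N5 carries the positive charge and a double bond to C2, a methylene end outside the ring. N7 carries the negative charge and is bonded to N5 and to the carbonyl carbon. And the alkene? You have `C/[CH:4]=[CH:8]\CC#N`, drawn cis, with a methyl group on C4 and a cyanomethyl group on C8. What comes out? In `C[C@@H:4]1[C@H:8](CC#N)[CH2:2][N:5]2CCC(=O)[N:7]12` you find a new five-membered ring of N5, C2, C8, C4 and N7, which shares both nitrogens with the old ring. The formal charges are gone, and C4 and C8 are now stereocentres. Both barriers are electronic energies in the gas phase, counted from the separated molecules, on geometries from B3LYP-D3(BJ)/def2-SVP. The transition state computed for this step is the endo one; the exo one lies lower in energy. +6.6 kcal/mol: by so much this step's barrier moves from B3LYP-D3(BJ)/def2-SVP, 4.3 kcal/mol, to ωB97M-V/def2-TZVP, 10.9 kcal/mol. In its class 339 steps are computed alike, median move +5.8 kcal/mol; between +4.4 kcal/mol and +7.4 kcal/mol fall eight of ten moves: this step lies inside that span. The ωB97M-V/def2-TZVP barrier of a next step computed alike is estimated from its B3LYP-D3(BJ)/def2-SVP barrier by adding the class's median, and 1.6 kcal/mol is the allowance: for eight of ten or more of the counted steps the allowance was enough. If nothing is added, this step's barrier at B3LYP-D3(BJ)/def2-SVP is 6.6 kcal/mol off the one at ωB97M-V/def2-TZVP; the class's median added gives a sum of 10.1 kcal/mol, 0.8 kcal/mol away: within the allowance. This step belongs to the 339 steps counted.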